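Around the triple bond of the alkyne `C[C:6]#[C:3]c1ccccn1`, C3 carries a pyridine ring, joined through the ring carbon next to the nitrogen, and C6 carries a methyl group. In the partner `[CH2:1]=[S+:5][O-:8]`, a chain of three atoms, C1 is a methylene end with a double bond to S5, and S5 carries O8; the drawing places a formal positive charge on S5 and a formal negative charge on O8. The whole step as drawn is `[CH2:1]=[S+:5][O-:8].C[C:6]#[C:3]c1ccccn1>>C[C:6]1=[C:3](c2ccccn2)[O:8][S:5][CH2:1]1`. The step drawn here, read from left to right, is a 1,3-dipolar cycloaddition of a sulfine (a thiocarbonyl oxide) to an alkyne.

The product `C[C:6]1=[C:3](c2ccccn2)[O:8][S:5][CH2:1]1` is a five-membered ring that runs from C1 through C6, C3, O8 and S5 back to C1, with oxygen and sulfur as neighbours. Two bonds form: C1-C6, which joins the methylene end to the methyl-bearing carbon, and O8-C3, which joins the oxygen to the carbon bearing the pyridine ring. The drawing shows no atom leaving its partner. C1-S5 drops to a single bond. C6-C3, a triple bond in the alkyne, is a double bond in the new ring. S5 has two single bonds in the product, and the ring carries no formal charges.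

Electronic energies in the gas phase are used throughout; the geometries come from B3LYP-D3(BJ)/def2-SVP and stay the same at both levels; by reaction energy is meant the difference between the separate, relaxed molecules of the two sides. The reaction energy of this step is -65.6 kcal/mol at B3LYP-D3(BJ)/def2-SVP, -51.7 kcal/mol at ωB97M-V/def2-TZVP; that is a shift of +13.9 kcal/mol. Over 679 counted steps of this class, the shift has its median at +11.6 kcal/mol; +9.0 kcal/mol to +13.7 kcal/mol holds eight of ten; this step is among those counted and lies over that span. Given a further step of the class, the reaction energy at ωB97M-V/def2-TZVP is estimated as the one at B3LYP-D3(BJ)/def2-SVP plus 11.6 kcal/mol, give or take 2.6 kcal/mol (how far the span above reaches from its median); such a margin covers the move from one level to the other and says nothing of the error left at the second. Applied to this step, the rule turns -65.6 kcal/mol into -54.0 kcal/mol (plus 11.6 kcal/mol); the value computed at ωB97M-V/def2-TZVP is -51.7 kcal/mol; 2.3 kcal/mol apart, inside the margin; since the margin is the span's longer side, a step beyond the end nearer the median can still lie inside it.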